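Start with the groups around the reacting atoms in `N#C[C:8]([CH:9]=[CH2:6])=[CH2:4].C[C:3](c1ccco1)=[S:1]>>C[C@:3]1(c2ccco2)[CH2:6][CH:9]=[C:8](C#N)[CH2:4][S:1]1`: C3 carries a methyl group and a furan ring, joined through the ring carbon next to the oxygen, and C8 carries a cyano group. As drawn, from left to right, this step is a hetero-Diels-Alder reaction of a diene with a thiocarbonyl compound.

What do you have on the left? The diene is a butadiene chain C4, C8, C9, C6, with methylene ends at C4 and C6; beside it stands the thiocarbonyl compound, with S1 double-bonded to C3. And on the right? One molecule, a six-membered ring of S1, C3, C6, C9, C8 and C4. Which bonds are new? Two bonds form: C4-S1 forms at the methylene end beside C8, and C6-C3 forms at the other methylene end. And what is gone? The double bond at S1: C3-S1 drops to a single bond. In the diene chain, C6-C9 drops to a single bond, C8-C4 drops to a single bond, and C9-C8 rises to a double bond. Look at C3 in the product: you see four different neighbours, S1, C6, the methyl carbon and the furan ring, and the product is drawn as one mirror form at that centre.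

The comparison is of electronic energies in the gas phase; the two levels differ in how the energy is computed, not in the structures: the geometries are those of B3LYP-D3(BJ)/def2-SVP; reaction energies are differences between the separate, relaxed molecules of the two sides. The reaction energy of this step is -33.7 kcal/mol at B3LYP-D3(BJ)/def2-SVP, -28.2 kcal/mol at B3LYP-D3(BJ)/def2-TZVP; the shift is +5.5 kcal/mol. Within the class, over 160 counted steps, the shift has its median at +5.4 kcal/mol; +4.4 kcal/mol to +6.3 kcal/mol holds eight of ten; not among those counted, this step lies inside that span. For a further step in this class, the class's rule gives that step's reaction energy at B3LYP-D3(BJ)/def2-TZVP as the one at B3LYP-D3(BJ)/def2-SVP plus 5.4 kcal/mol; 1.0 kcal/mol is the margin (how far that span reaches from its median); such a margin covers the move from one level to the other and says nothing of the error left at the second. Worked on this step, -33.7 kcal/mol plus 5.4 kcal/mol makes -28.3 kcal/mol, where B3LYP-D3(BJ)/def2-TZVP gives -28.2 kcal/mol; the two values lie 0.1 kcal/mol apart, inside the margin; if the 5.4 kcal/mol is left out, the gap comes to 5.5 kcal/mol. This step's reaction energy is better taken from ωB97M-V/def2-TZVP, which on the same geometries gives -38.1 kcal/mol.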